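Look at which groups sit on the reacting atoms in `Br/[CH:6]=[CH:7]/[CH:4]=[CH2:2].CCC(=O)/[CH:3]=[CH:9]\C>>CCC(=O)[C@@H:3]1[CH2:2][CH:4]=[CH:7][C@H:6](Br)[C@@H:9]1C`. In the bromine compound, the halogen sits on C6, at one end of the four-carbon chain, and the other end, C2, is a bare methylene end. In the other molecule, C3 carries the propanoyl group and C9 carries a methyl group. What has to happen? Two bonds form, C2-C3 and C6-C9, so a six-membered ring closes. Inside that ring, C4-C7 rises to a double bond, C2-C4 and C7-C6 drop to a single bond, and C3-C9 drops to a single bond as well. The step drawn here, read from left to right, is a Diels-Alder reaction. The transition state you are looking at is endo, with the propanoyl group as the reference group, and s-cis at the carbonyl group on C3; its reacting atoms form a ring of six atoms.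

Now the question for today: how high is the barrier? One saddle point can be quoted with several correct numbers. Which kind of energy do you count in? And from which starting point? You need a convention. The level is ωB97M-V/def2-TZVP//B3LYP-D3(BJ)/def2-SVP in the gas phase, the energies are given in electronic energy and a barrier is counted from the separated molecules, unless something else is named. On that footing the calculation gives an 18.7 kcal/mol barrier in electronic energy above the separated molecules at ωB97M-V/def2-TZVP//B3LYP-D3(BJ)/def2-SVP in the gas phase.

Is that the whole answer? Go through the kinds of energy one at a time. Bring in zero-point energy and you have a 20.7 kcal/mol barrier in electronic energy with zero-point energy above the separated molecules at ωB97M-V/def2-TZVP//B3LYP-D3(BJ)/def2-SVP in the gas phase. Go on to enthalpy and the saddle point shows a 19.8 kcal/mol barrier in enthalpy above the separated molecules at ωB97M-V/def2-TZVP//B3LYP-D3(BJ)/def2-SVP in the gas phase. The free energy of activation is the difference in Gibbs free energy between the transition state and the starting point, the quantity that enters the rate constant. Here you meet a 34.6 kcal/mol barrier in free energy (harmonic, 1 atm) above the separated molecules at ωB97M-V/def2-TZVP//B3LYP-D3(BJ)/def2-SVP in the gas phase. Turn to the treatment of the low modes and you find a 35.1 kcal/mol barrier in free energy (low modes after Grimme, 1 atm) above the separated molecules at ωB97M-V/def2-TZVP//B3LYP-D3(BJ)/def2-SVP in the gas phase. And the standard state? Change it and the two treatments give a 32.7 kcal/mol barrier in free energy (harmonic, 1 M) above the separated molecules at ωB97M-V/def2-TZVP//B3LYP-D3(BJ)/def2-SVP in the gas phase and a 33.3 kcal/mol barrier in free energy (low modes after Grimme, 1 M) above the separated molecules at ωB97M-V/def2-TZVP//B3LYP-D3(BJ)/def2-SVP in the gas phase.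

Next, the zero. All of these count from the separated molecules. The two molecules also form a complex. Start the count there and you find a 22.0 kcal/mol barrier in electronic energy above the complex of the two partners at ωB97M-V/def2-TZVP//B3LYP-D3(BJ)/def2-SVP in the gas phase. For the free energy with the low modes treated, the same zero gives a 25.9 kcal/mol barrier in free energy (low modes after Grimme, 1 atm) above the complex of the two partners at ωB97M-V/def2-TZVP//B3LYP-D3(BJ)/def2-SVP in the gas phase. How far apart do the two zeros lie? Counted from the complex of the two partners the barrier in electronic energy at B3LYP-D3(BJ)/def2-SVP in the gas phase is 4.5 kcal/mol higher than counted from the separated molecules. Keep basis-set superposition in mind: with a double-zeta basis, partners that sit close use each other's basis functions, so the complex and the saddle point both come out a few kcal/mol too low relative to the separated molecules.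

Where does the step lead? The step has a reaction energy that comes to -43.4 kcal/mol in electronic energy between the minima at the two ends of the path at ωB97M-V/def2-TZVP//B3LYP-D3(BJ)/def2-SVP in the gas phase. The path shows a reaction energy that comes to -39.2 kcal/mol in electronic energy between the minima at the two ends of the path at B3LYP-D3(BJ)/def2-SVP in the gas phase.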